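Three bonds are at stake in `C[CH:4](C)[C:2]1([Se@@:9](C)=[O:5])CCC1>>C[C:4](C)=[C:2]1CCC1.C[Se:9][OH:5]`: H4-O5 forms, H4-C4 breaks and C2-Se9 breaks. The step drawn here, read from left to right, is a selenoxide syn elimination.

Now the surroundings of those bonds. The reactant carries a four-membered carbon ring. C2 belongs to that ring and holds Se9. C4 stands next to it outside the ring and holds two methyl groups and H4. Se9 holds a methyl group and O5, and O5 is drawn double to it. With H4 gone from C4 and Se9 gone from C2, C4-C2 rises to a double bond, Se9-O5 drops to a single bond, and O5 ends up with the former H4 on it.

A sceptic wants several things settled. Does all this happen in one passage, or does the path stop somewhere on the way? Does the hydrogen leave one partner in step with its arrival at the other? Where does the carbon-selenium bond stand meanwhile?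

In the calculation, the path has a single stage. The saddle point has a single imaginary frequency of 776i cm-1. Which atoms carry that motion? Here, of the stretching of the three forming and breaking bonds in the imaginary mode, H4-O5 makes up 55%, and for the other bond to hydrogen, of the stretching of the three forming and breaking bonds in the imaginary mode, H4-C4 makes up 44%. For the bond to selenium, of the stretching of the three forming and breaking bonds in the imaginary mode, C2-Se9 makes up 1%.

What does the saddle point look like? The optimised structure has H4-O5 at 1.33 Å and H4-C4 at 1.28 Å and C2-Se9 at 2.56 Å at the transition state. The two breaking bonds start out from an H4-C4 distance of 1.11 Å at the reactant end of the path and a C2-Se9 distance of 2.04 Å. The new bond ends at an H4-O5 distance of 0.98 Å at the product end of the path. How are H4 and Se9 placed relative to each other across C4-C2? The structure has an angle H4-C4-C2-Se9 of -1° at the transition state.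

How far has each bond come? The bond orders are of Wiberg's kind, in the IAO basis and the charges are IAO charges, at B3LYP-D3(BJ)/def2-SVP. Along the path H4-C4 and H4-O5 change together, and at the transition state, H4-C4 and H4-O5 are about equally far along. In numbers, H4-O5 has made 42% of its change in bond order at the transition state, and H4-C4 has made 44% of its change in bond order. For the bond to selenium, C2-Se9 has made 51% of its change in bond order. The three forming and breaking bonds have made 46% of their change in bond order on average, and this is a central transition state.

As C2-Se9 breaks, which atoms take up the change in charge? Se9 has a charge of 1.05 e on Se9 at the reactant end of the path, set against a charge of 0.66 e on Se9 at the transition state. C2 has a charge of -0.10 e on C2 at the reactant end of the path, set against a charge of 0.04 e on C2 at the transition state. O5 has a charge of -0.87 e on O5 at the reactant end of the path, set against a charge of -0.72 e on O5 at the transition state.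

How high is the barrier, and how firm is the figure? The level is ωB97M-V/def2-TZVP//B3LYP-D3(BJ)/def2-SVP in the gas phase, the energies are given in electronic energy and a barrier is counted from the reactant at its lowest located minimum, unless something else is named. One set of structures, the saddle point and the minima on both sides as optimised at B3LYP-D3(BJ)/def2-SVP, gives a barrier in electronic energy above the reactant at its lowest located minimum in the gas phase of 18.6 kcal/mol at B3LYP-D3(BJ)/def2-SVP, 20.7 kcal/mol at B3LYP-D3(BJ)/6-31G(d), 25.3 kcal/mol at M06-2X/6-31G(d), 22.5 kcal/mol at PBE0-D3(BJ)/def2-TZVP and 26.6 kcal/mol at ωB97M-V/def2-TZVP.

Does a surrounding medium alter the picture? Going from the gas phase to the SMD (solvation model based on density) continuum model of acetonitrile at B3LYP-D3(BJ)/def2-SVP, in electronic energy, raises the barrier, counted from the reactant at its lowest located minimum, by 2.0 kcal/mol. For the other solvent, going from the gas phase to the SMD (solvation model based on density) continuum model of toluene at B3LYP-D3(BJ)/def2-SVP, in electronic energy, moves the barrier, counted from the reactant at its lowest located minimum, by 0.7 kcal/mol: the two values count as about the same.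

Where does the step end? It arrives at `CC(C)=C1CCC1` and `C[Se]O`, with a reaction energy that comes to 0.4 kcal/mol between the separate, relaxed molecules of the two sides, in electronic energy at ωB97M-V/def2-TZVP//B3LYP-D3(BJ)/def2-SVP in the gas phase.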